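Each of these three molecules has a benzene ring joined by a single bond to a second aromatic ring, and that partner changes from one to the next: a pyridone, an imidazole, a pyridine. In all three the benzene ring has only one substituent besides that link. Each shows a rotation about the bond that joins two aromatic rings, through the flat form. To read such a turn, find the atoms flanking the axis on both rings, then pair them across it as the rings come into line. Both energies and geometries stem from OrbMol v2, a neural network potential.

Start with `[c:7]1([c:5]([O:6]C)ccc[cH:3]1)-[c:8]1[c:1](C#N)c(=O)n(Cc2ccccc2)c[cH:2]1`, molecule A, where the moving bond links the benzene ring to a pyridone with a carbonyl on the ring and a benzyl group on the ring nitrogen, opposite C8. Around C7-C8 of molecule A, C3 bears a hydrogen, C5 bears a methoxy group, C2 bears a hydrogen and C1 bears a cyano group. In the flat form of molecule A C5 lines up with C2, and C3 with C1. In the starting form the twist about C7-C8 of molecule A is about 55°, at the top of the barrier 0°, in the final form about 55°. At the top of the barrier, where C5 of molecule A meets C2, O6···H2 is down to 1.95 Å.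

Next comes `c1cccc(CCCOc2[n:15]([c:10](-[c:12]3[c:14]([O:13]C)ccc[cH:16]3)[cH:11]n2)C)c1`, molecule B, where the partner is an imidazole, and the ring carbon bonded to N15 carries, through an oxygen, a propyl chain ending in a phenyl group. Around C12-C10 of molecule B, C16 bears a hydrogen, C14 bears a methoxy group, C11 bears a hydrogen and N15 bears a methyl group. At the top of the barrier C14 of molecule B faces C11 and C16 faces N15. The twist about C12-C10 of molecule B moves from about 45° through 1° at the top of the barrier to about 40°. At the top of the barrier, where C14 of molecule B meets C11, O13···H11 is down to 2.18 Å.

Last is `[c:23]1(ccc[cH:21][c:17]1-[c:19]1[c:22]2[CH2:24][C@H]3C[C@@H](c2nc(O)[c:18]1C#N)C3(C)C)[O:20]C`, molecule C, where the partner is a pyridine with a hydroxy group on the carbon bonded to C18, and a bridged carbon framework with geminal methyl groups along another edge. Next to the axis of molecule C, C23 bears a methoxy group, C21 bears a hydrogen, C18 bears a cyano group and C22 belongs to a fused ring. In the flat form of molecule C C23 lines up with C22, and C21 with C18. The twist of one ring against the other of molecule C goes from about 70° in the starting form to 1° at the top of the barrier and to about 70° in the final form. On the edge where C23 of molecule C faces C22, the closest contact at the top of the barrier is O20···H24 at 2.07 Å.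

Before the energies, a word on where they come from. The potential stands in for ωB97M-V in def2-TZVPD. Now for your question: how do the barriers rank? Counting starts at the starting minimum, with gas-phase electronic energy. Taken in drawing order, the turns pass over a saddle point 10.2 kcal/mol above the start for molecule A, and then over a 4.2 kcal/mol barrier for molecule B. The last drawing climbs a barrier of 31.2 kcal/mol for molecule C. A single starting conformer stands behind each barrier. The end minus the start of molecule A is 0.1 kcal/mol, too little to call one the lower. End minus start of molecule B is 0.5 kcal/mol, too little to call one the lower. End minus start of molecule C comes to 0.6 kcal/mol, and the two count as level. The barriers rise in the order molecule B, molecule A, molecule C. Keep the drawings beside that order as you read it. These are different molecules, so a gap in barrier need not come from the axis alone. Each figure also belongs to its own path across the axis. A single saddle point was computed in each molecule, and more may exist.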